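The exam question: trace the reaction `COC[C:7]#[N+:4][N-:2]C.FC(F)(F)[C:8]#[N:3]>>COC[c:7]1[n:4][n:2](C)[c:8](C(F)(F)F)[n:3]1` along its path from the reactant end to the product end.

C7-N3 and N2-C8 have to be made, and as drawn no bond has to be broken. One partner, `C[N-:2][N+:4]#[C:7]COC`, holds a chain of three atoms, C7, N4 and N2. C7 carries the methoxymethyl group, N2 carries a methyl group and the formal negative charge, and N4 stands between them with the formal positive charge. The other partner, `[N:3]#[C:8]C(F)(F)F`, brings the cyano group, C8 and N3, with the trifluoromethyl group on C8. The new bonds join C7 to N3 and N2 to C8. On the left C7-N4 and N3-C8 are drawn as triple bonds; on the right both are bonds of the ring. The drawn product is a five-membered ring of three nitrogen atoms and two carbon atoms, free of formal charges, and it keeps all three substituents: methoxymethyl, methyl and trifluoromethyl. In that ring C7 stands between N3 and N4, N2 between N4 and C8, and N3 between C7 and C8. As drawn, from left to right, this step is a 1,3-dipolar cycloaddition of a nitrile imine to a cyano group.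

For the path, energies are given in electronic energy at B3LYP-D3(BJ)/def2-SVP in the gas phase and a barrier is counted from the complex of the two partners, unless something else is named. For the bonds, by bond order is meant the Wiberg bond order in the IAO basis, by charge the IAO charge. The path runs in one stage.

The bonds to watch are C7-N3 and N2-C8, with C7 and N2 on one partner and N3 and C8 on the other. In the calculation, at 3% of the stretch of the path in which the bonds change, the electronic energy at B3LYP-D3(BJ)/def2-SVP in the gas phase is 3.2 kcal/mol above the complex of the two partners, with C7-N3 at 2.63 Å (bond order 0.06), N2-C8 at 2.37 Å (0.12).

Where on the path does the transition state lie? 29% of the stretch of the path in which the bonds change lies before the transition state. How high does it stand over the complex of the two partners? The climb to it comes out as a 5.0 kcal/mol barrier in electronic energy above the complex of the two partners at B3LYP-D3(BJ)/def2-SVP in the gas phase, and beside it stands a 6.5 kcal/mol barrier in electronic energy above the complex of the two partners at ωB97M-V/def2-TZVP//B3LYP-D3(BJ)/def2-SVP in the gas phase. Is this transition state early or late? Early or late is judged here by the bond orders: on average the two forming bonds have come 16% of their way at the transition state (early under 40%, late over 60%), which makes it early; the place on the way, in per cent of the stretch, is a second measure.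

Which distances do C7-N3 and N2-C8 reach beyond the transition state? At 52% of the stretch of the path in which the bonds change, the electronic energy at B3LYP-D3(BJ)/def2-SVP in the gas phase is 0.3 kcal/mol below the complex of the two partners, with C7-N3 at 2.06 Å (bond order 0.46), N2-C8 at 1.90 Å (0.52). At 52% of that stretch the path is not yet at its end: the energy there lies 83.5 kcal/mol above the minimum at the product end of the path. For the step as drawn, the calculation gives a reaction energy of -83.8 kcal/mol in electronic energy between the minima at the two ends of the path at B3LYP-D3(BJ)/def2-SVP in the gas phase.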